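`CC(C)(c1cccc(Cl)c1)[C:3]#[CH:2].C[S:9][OH:4]>>CC(C)(c1cccc(Cl)c1)[C:3](=[CH2:2])[S@@:9](C)=[O:4]`

`CC(C)C(C)(C)[C:3]#[CH:2].C[S:9][OH:4]>>CC(C)C(C)(C)[C:3](=[CH2:2])[S@@:9](C)=[O:4]`

Each of the two reactions drawn here, read from left to right, is a syn addition of a sulfenic acid to an alkyne over five centres, giving the vinyl sulfoxide.

In both reactions the alkyne meets the same sulfenic acid: S9 carries a methyl group and a hydroxyl group, whose oxygen is O4 and whose hydrogen is H4. Both alkynes are terminal. C2 carries one hydrogen, and C3 is bonded to a quaternary carbon that bears two methyl groups. Two bonds form, C2-H4 and C3-S9, and one breaks, O4-H4. C2-C3 is a triple bond in each alkyne and a double bond in each product. The bond between sulfur and oxygen is single in the acid and drawn double in the product. The one group that differs is the third substituent on the quaternary carbon. In the 3-chlorophenyl member this substituent is a benzene ring with a chlorine atom meta to the point of attachment; in the isopropyl member it is a carbon bearing one hydrogen and two methyl groups. The quaternary carbon is joined directly to C3, an atom that gains a bond, and the varied group stands on that quaternary carbon, next to the reacting atoms but outside them. Each product is a vinyl sulfoxide: C3 carries S9 with its methyl group and O4, and C2 is a methylene end with two hydrogens, one of them the former H4.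

The level B3LYP-D3(BJ)/def2-SVP and the gas phase apply to every barrier here; both kinds of energy rest on the geometries computed at B3LYP-D3(BJ)/def2-SVP, and the harmonic frequencies are computed there too; gaps of 1.0 kcal/mol or less are left uncalled; a barrier means, for both members, the height above the separated molecules; 298.15 K and 1 atm, ideal gas, are the conditions of the free energies; the free energy, unlike the electronic energy, counts that two separate molecules give up free motion to reach one saddle point. The 3-chlorophenyl member's barrier stands at 3.2 kcal/mol and the isopropyl member's at 7.1 kcal/mol in electronic energy; the 3-chlorophenyl member's is the lower by 3.9 kcal/mol. In free energy the barrier is 15.8 kcal/mol for the 3-chlorophenyl member and 17.9 kcal/mol for the isopropyl member; the gap is 2.1 kcal/mol, and the lower barrier is the 3-chlorophenyl member's. The 3-chlorophenyl member's barrier moves by +12.6 kcal/mol from electronic energy to free energy, the isopropyl member's by +10.8 kcal/mol; the gap between the two, counted as the isopropyl member's barrier less the 3-chlorophenyl member's, changes from +3.9 kcal/mol to +2.1 kcal/mol, by 1.8 kcal/mol. Over 274 counted pairs, made of 197 reactions of this class, 10.3 kcal/mol is the median size of a barrier's move and 0.3 kcal/mol that of a gap's; eight of ten gaps move by 0.7 kcal/mol or less; among the 119 pairs with a called gap in electronic energy the order is the same in free energy for 101, the other way round for none and too close to call for 18; the count takes in this pair too. Turning to a further pair of the class, the gap in free energy is usually found within 0.7 kcal/mol of the gap in electronic energy; a barrier by itself moves by 10.3 kcal/mol in the median, at least twice as far as a gap (0.3 kcal/mol); what is counted is what the change of the kind of energy does to a pair's gap, not the error of the harmonic treatment. With 1.8 kcal/mol, the move of this pair's gap lies beyond the allowance of 0.7 kcal/mol; the 3-chlorophenyl member has the lower barrier in electronic energy and in free energy alike: the order holds.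

How often such an estimate holds was counted on some computed cases of the class; for further cases it may hold less often.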